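A: Four ways are drawn for `CC(C)N1CC1` to lose or shift a ring hydrogen; which bonds does each one touch, and how high is each saddle point?

B: Set out the fork, please.

A: Channel 4 is `C[CH:5]([N:10]1C[CH2:3]1)[CH3:9]>>C[CH:5]=[CH2:9].[H][H].C1[N:10]=[CH:3]1`. C9-H9, C5-N10 and C3-H3 break, and H9-H3 forms. The product side holds propene, dihydrogen and a three-membered ring with a carbon-nitrogen double bond. The reacting atoms form a ring of six at the transition state.

B: And the other dihydrogen channel?

A: Channel 1 is `C[CH:5](C)[N:10]1C[CH2:4]1>>C[C:5](C)=[N+:10]1C[CH-:4]1.[H][H]`. C4-H4a and C5-H5 break, H5-H4a forms, and the nitrogen stays bonded to C5. As drawn, the product carries a positive nitrogen and a negative C4.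

B: The remaining two?

A: Channel 2 is `CC(C)[N:10]1C[CH2:4]1>>CC(C)[NH+:10]1C[CH-:4]1`: C4-H4b breaks and N10-H4b forms, nothing else. Channel 3 is `C[CH:5]([N:10]1C[CH2:3]1)[CH3:14]>>C[CH-:5][N+:10]1=[CH:3]C1.[CH4:14]`: C5-C14 and C3-H3 break, C14-H3 forms, and methane appears on the product side.

B: Then the open questions are these. What are the lengths of the changing bonds at each saddle point? How far has each bond come? How high is each barrier?

A: A word on the measure: bond orders are Wiberg bond orders in the IAO basis, at B3LYP-D3(BJ)/def2-SVP on the data set's geometries. The optimised saddle point of channel 4 has 0.87 Å for H9-H3 and 1.56 Å for C9-H9 and 2.25 Å for C5-N10 and 1.52 Å for C3-H3 at the transition state of channel 4.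

B: How do its three breaking bonds compare?

A: In bond order, C9-H9, C5-N10 and C3-H3 are about equally far along at the transition state of channel 4. For the new bond, H9-H3 stands at 57% of its change in bond order at the transition state of channel 4. On its position: the transition state of channel 4 is late.

B: Channel 1?

A: Its geometry shows H5-H4a at 0.88 Å at the transition state of channel 1. For the two breaking bonds, C4-H4a at the transition state of channel 1, 1.61 Å, is shorter than C5-H5, 2.03 Å. On the hydrogen leaving the ring carbon: C4-H4a and H5-H4a are about equally far along at the transition state of channel 1. In addition, C5-H5 stands at 79% of its change in bond order at the transition state of channel 1, and the transition state of channel 1 is late.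

B: And the plain hydrogen shift?

A: Channel 2 shows 1.13 Å for N10-H4b and 1.40 Å for C4-H4b at the transition state of channel 2. In bond order, N10-H4b stands at 61% of its change in bond order, and C4-H4b stands at 64% of its change in bond order. Here too, the transition state of channel 2 is late.

B: The methane channel?

A: Channel 3 has 1.41 Å for C14-H3 and 2.52 Å for C5-C14 and 1.39 Å for C3-H3 at the transition state of channel 3. For the hydrogen handed to the methyl group, C14-H3 and C3-H3 are about equally far along at the transition state of channel 3. For the carbon-carbon bond, C5-C14 stands at 71% of its change in bond order at the transition state of channel 3. This one differs in position: the transition state of channel 3 is central.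

B: Now the energies. Under which convention?

A: For everything that comes next, the level is ωB97X-D3/def2-TZVP in the gas phase and the energies are given in electronic energy, unless something else is named; a barrier is counted from the reactant as the data set optimised it. The energies at ωB97X-D3/def2-TZVP are those of the data set of Grambow, Pattanaik and Green; the set checked for each saddle point that the motion of the imaginary mode fits the bonds that change and reports no path followed down from any of them; bond orders, charges and any energy named at B3LYP-D3(BJ)/def2-SVP are ours, on the data set's geometries.

B: The barriers, then.

A: The four come out in rising order of the barrier in electronic energy at ωB97X-D3/def2-TZVP in the gas phase (above the reactant as the data set optimised it): channel 2, 69.4 kcal/mol; channel 1, 87.5 kcal/mol; channel 3, 95.8 kcal/mol; channel 4, 98.8 kcal/mol.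

B: What of the reaction energies?

A: Those stand in rising order of the reaction energy in electronic energy at ωB97X-D3/def2-TZVP in the gas phase (between the two sides as the data set optimised them): channel 2, 51.9 kcal/mol; channel 3, 63.1 kcal/mol; channel 4, 66.4 kcal/mol; channel 1, 75.4 kcal/mol.

B: What can be said of the outcome?

A: No winner is named among these channels: the data set holds further channels from this reactant that are not told here.

B: Then give me one gap between two of the barriers told.

A: Between the two channels that leave the negative carbon in the ring, the barrier in electronic energy at ωB97X-D3/def2-TZVP in the gas phase (above the reactant as the data set optimised it) of channel 2 lies 18.1 kcal/mol below that of channel 1.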